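Reacting atoms first, then the groups next to them, straight from the drawing: `C1COC([C:5]#[N+:9][S-:1])O1.c1coc([CH:7]=[O:6])n1>>c1coc([C@H:7]2[C:5](C3OCCO3)=[N:9][S:1][O:6]2)n1`. The step drawn here, read from left to right, is a 1,3-dipolar cycloaddition of a nitrile sulfide to a carbonyl group. This way round is one of two ways in which these two partners could add; calculation alone does not settle which way such partners take in an experiment.

In the nitrile sulfide the reacting chain runs C5, N9, S1. C5 is triply bonded to N9; N9 carries a formal positive charge and S1, the terminal atom, a formal negative one. C5 bears a single substituent, a dioxolane ring, attached through the ring carbon between the two ring oxygens. That carbon also carries a hydrogen. The carbonyl partner is an aldehyde. C7 bears one hydrogen and is double-bonded to O6, and its other neighbour is an oxazole ring, attached through the ring carbon between the ring oxygen and the ring nitrogen.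

Two bonds form in this step. C5-C7 joins the carbon end of the nitrile sulfide to the aldehyde carbon, and S1-O6 joins the sulfur end to the aldehyde oxygen. C7-O6 drops to a single bond. C5-N9 is drawn triple in the reactant and double in the product.

The product has a new five-membered ring, made up of C5, N9, S1, O6 and C7, and it carries no formal charges. S1 now sits between N9 and O6. C7 is a stereocentre, drawn as one configuration, with its hydrogen, the oxazole ring, O6 and C5 around it.

Barriers from the separated molecules, in electronic energy, in the gas phase, on geometries optimised at B3LYP-D3(BJ)/def2-SVP. At B3LYP/def2-SVP this step's barrier is 17.1 kcal/mol, at B3LYP-D3(BJ)/def2-SVP 8.6 kcal/mol: a move by -8.5 kcal/mol. Computed alike, 52 steps of its class show a median move of -7.7 kcal/mol; eight of ten moves range from -9.1 kcal/mol to -6.0 kcal/mol: this step lies inside that span. The barrier at B3LYP-D3(BJ)/def2-SVP of a next step computed alike is estimated by its barrier at B3LYP/def2-SVP with the class's median added, give or take 1.7 kcal/mol: eight of ten or more of the steps counted came within the allowance. If nothing is added, this step's barrier at B3LYP/def2-SVP is 8.5 kcal/mol off the one at B3LYP-D3(BJ)/def2-SVP; adding the median gives 9.4 kcal/mol and leaves 0.8 kcal/mol: within the allowance. This step is not among the 52 steps counted.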